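`C(C)(=O)N1CCc2c(C1)s[c:4]([NH:1][C:3]([CH2:2]C(C)C)=[O:7])c2C(=O)[O:6]CC`

I begin at the carbonyl carbon C3 of `C(C)(=O)N1CCc2c(C1)s[c:4]([NH:1][C:3]([CH2:2]C(C)C)=[O:7])c2C(=O)[O:6]CC`, molecule A, where O7 sits and an isobutyl arm joins through C2. On the nitrogen N1 I find H1 and C4, a carbon of a thiophene ring. That thiophene is fused to a piperidine ring with an acetyl group on its nitrogen. Beside C4 the thiophene carries an ethyl ester, and O6 is the ester oxygen that bears the ethyl group. At the outset C4 of molecule A stands on the side of O7, and at the finish H1 does. The geometries and energies were obtained with a neural network potential, OrbMol v2. Now I turn to `[NH:11]([c:12]1cc(Br)cc2c1N(CC2)S(=O)(=O)c1ccc(OC)cc1)[C:9]([c:10]1ccncc1)=[O:8]`, molecule B. Its carbonyl carbon C9 holds O8 and joins a pyridine ring through C10. N11 holds H11 and C12, a carbon of the benzene ring of an indoline. The fused carbon beside C12 bears the indoline nitrogen, and that nitrogen carries a methoxyphenyl sulfonyl group. A bromine sits on the same benzene ring. The side of O8 of molecule B is held by C12 at the outset and by H11 at the finish. Last I draw `n1c(cn(c1)[C@H](C(Nc1cc[c:17](cn1)[NH:20][C:15]([C:19](O)=[O:18])=[O:14])=O)CC1CCCC1)C(F)(F)F`, molecule C. Here C15 holds O14 and joins C19, the carbon of a carboxylic acid whose carbonyl oxygen is O18. N20 holds H20 and C17, a pyridine carbon. Across that pyridine ring a further amide leads to a stereocentre with a cyclopentylmethyl group and an imidazole ring bearing trifluoromethyl. C17 and H20 of molecule C trade places: C17 is on the side of O14 at the outset, H20 at the finish. Each shows a turn about the carbon-nitrogen bond of an N-aryl amide. How do these barriers rank? Barriers count from the first minimum, as gas-phase electronic energy. I write down a 17.8 kcal/mol barrier for molecule A and a 12.4 kcal/mol barrier for molecule B. My third entry is a climb of 23.1 kcal/mol to the saddle point for molecule C. A single starting conformer stands behind each barrier. I walk each path in turn, beginning with the thiophene amide. At the top C3-N1 of molecule A comes to 1.46 Å; it is 1.37 Å at the outset and 1.38 Å at the finish. The contact H1···O6 of molecule A moves from 1.9 Å through 2.0 Å at the top to 2.9 Å. C4-N1 of molecule A turns as well on the way, and C3-C2 of molecule A turns as well on the way. Counted from the start, the final form of molecule A is 6.0 kcal/mol higher. I move on to the indoline amide. C9-N11 of molecule B moves from 1.38 Å through 1.44 Å at the top to 1.37 Å. C12-N11 of molecule B turns as well on the way, and C9-C10 of molecule B turns as well on the way. Counted from the start, the final form of molecule B is 2.4 kcal/mol higher. OrbMol v2 approximates ωB97M-V with def2-TZVPD. I finish the walk with the acid amide. C15-N20 of molecule C reads 1.44 Å at the top, against 1.35 Å at the outset and 1.36 Å at the finish. The distance H20···O18 of molecule C is 2.2 Å at the outset, 3.5 Å at the top and 3.9 Å at the finish. A turn about C19-C15 of molecule C comes with the motion, and a turn about N20-C17 of molecule C comes with the motion. The step of molecule C ends 6.3 kcal/mol above its start. One way over the top was computed per molecule, and others may exist. I keep that limit beside my notes. These are different molecules, so a gap in barrier need not come from the axis alone. Now I set my entries in a row. The barriers rise in the order molecule B, molecule A, molecule C.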